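Bonds to make and break in `c1cncc([C:7]([C:8]2=[C:2]([CH3:4])CCCC2)=[O:3])c1>>c1cncc(/[C:7](=[C:8]2\CCCC[C:2]2=[CH2:4])[OH:3])c1`: H4-O3 forms and H4-C4 breaks. The step drawn here, read from left to right, is a [1,5] sigmatropic shift of hydrogen from a methyl group, cis to the carbonyl group, to the oxygen of an enone or enal, giving a dienol. The reactant, `[CH3:4][C:2]1=[C:8]([C:7](=[O:3])c2cccnc2)CCCC1`, is a ketone built around the carbonyl carbon C7. C7 carries O3 through a double bond, and it has two carbon neighbours. One is a pyridine ring, joined through a ring carbon that is separated from the ring nitrogen by one further carbon. The other is C8, a member of a six-membered carbocycle. C8 is double-bonded to C2, its ring neighbour, and C2 carries the methyl carbon C4. Beyond C8 and C2, the carbocycle holds four methylene groups in a row. H4 is one of the three hydrogens on C4. O3 is terminal, bonded to C7 alone and bearing no hydrogen, and C7, C8 and C2 carry no hydrogen either. The heavy atoms of the reacting chain run O3, C7, C8, C2, C4, with H4 attached at the C4 end. Along that chain, C7-O3 drops to a single bond and C2-C8 drops to a single bond, while C8-C7 rises to a double bond and C4-C2 rises to a double bond. The product, `[CH2:4]=[C:2]1CCCC/[C:8]1=[C:7](/[OH:3])c1cccnc1`, has a hydroxyl group on C7 beside the pyridine ring, made of O3 and H4. Its two adjacent ring carbons C8 and C2 each bear an exocyclic double bond, and C4 is now a methylene end with two hydrogens. Both barriers count from the reactant at its lowest located minimum, at B3LYP-D3(BJ)/def2-SVP, with geometries and harmonic frequencies of that level, as an ideal gas at 298.15 K and 1 atm; in this class one molecule passes through the saddle point. A Gibbs free energy of activation adds to the electronic barrier the changes in zero-point energy, thermal enthalpy and, times minus the temperature, entropy. This step has an electronic barrier of 30.4 kcal/mol; in free energy it stands at 28.4 kcal/mol: a correction of -2.0 kcal/mol. Among 225 steps of this class the correction runs from -2.0 kcal/mol to -1.2 kcal/mol in four cases of five, with -1.6 kcal/mol as its median; the step told here lies at the lower end of that range. The rule to carry over: electronic barrier less 1.6 kcal/mol gives the barrier in free energy, within 0.4 kcal/mol for at least four in five counted steps. For this step the median correction gives 28.8 kcal/mol, the computed barrier 28.4 kcal/mol: a gap of 0.4 kcal/mol, inside the margin.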